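The question: how do the chair and boat paths of the Claisen rearrangement of `[CH2:1]=[C:9](C)[O:5][CH2:2]/[CH:8]=[CH:4]/CC(C)C` compare, from the structures through their transition states to their barriers?

In the ether as drawn, O5 links two carbon fragments. On one side stands C9, which carries a methyl group and is double-bonded to the methylene end C1. On the other side stands the methylene carbon C2, joined to C8 of a trans double bond whose other carbon, C4, carries a hydrogen and an isobutyl group. C1 and C8 bear no substituent beyond hydrogen. The reacting atoms are C1, C9, O5, C2, C8 and C4, and at the transition state they form a ring of six atoms.

The change is written `CC(C)C/[CH:4]=[CH:8]/[CH2:2][O:5][C:9](C)=[CH2:1]>>CC(C)C[C@H:4]([CH2:1][C:9](C)=[O:5])[CH:8]=[CH2:2]`. The new bond C1-C4 forms and O5-C2 breaks. C9-O5 rises to a double bond and C2-C8 rises to a double bond; C1-C9 drops to a single bond and C8-C4 drops to a single bond. C4 ends up bearing four different groups: hydrogen, the isobutyl group, a vinyl group and the methylene C1 of the new methyl ketone.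

The fork here is one of shape: the same bonds change on both paths, one through a chair transition state and one through a boat transition state. The chair path leads to `[CH2:2]=[CH:8][C@@H:4]([CH2:1][C:9](C)=[O:5])CC(C)C` and the boat path to `[CH2:2]=[CH:8][C@H:4]([CH2:1][C:9](C)=[O:5])CC(C)C`, which are mirror images; the configuration drawn at C4 is arbitrary, since the ether is achiral and each path gives both enantiomers equally.

From these structures the forecaster expected that the chair path would have the lower barrier. The forecaster reasoned that the open chain and its light substitution offered nothing that could reverse the usual ordering. It pictured the isobutyl group in an equatorial-like position in the chair, with the two fragments staggered. The forecaster argued that the boat would eclipse those fragments and bring the isobutyl group closer to the ring hydrogens. The forecaster expected that the gap would be a bit larger than for the bare parent, because the isobutyl group should add to the close contacts of the boat.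

Energies are given in electronic energy at ωB97M-V/def2-TZVP//B3LYP-D3(BJ)/def2-SVP in the gas phase, unless something else is named, and a barrier is counted from the reactant at its lowest located minimum. On the ordering of the two shapes, the blind forecast that the chair path would have the lower barrier holds: the barrier in electronic energy above the reactant at its lowest located minimum at ωB97M-V/def2-TZVP//B3LYP-D3(BJ)/def2-SVP in the gas phase on the chair path, 32.7 kcal/mol, is lower than that on the boat path, 36.1 kcal/mol. The blind forecast of 5.5 kcal/mol for the gap by which the chair path would lie below the other, both barriers taken in electronic energy above the reactant at its lowest located minimum at ωB97M-V/def2-TZVP//B3LYP-D3(BJ)/def2-SVP in the gas phase, came out 2.1 kcal/mol too large.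

Take the chair path. The optimised saddle point has 2.34 Å for C1-C4 and 1.92 Å for O5-C2 at the chair transition state. Progress in the two bonds needs a measure, and here the bond orders are of Wiberg's kind, in the IAO basis, at B3LYP-D3(BJ)/def2-SVP. By that measure the two forming and breaking bonds have made 43% of their change in bond order on average at the chair transition state. Between the two bonds themselves, at the chair transition state, C1-C4 is less advanced than O5-C2, and the calculation gives a synchronicity of 0.75 at the chair transition state.

Now the boat path. Its saddle point has 2.41 Å for C1-C4 and 1.98 Å for O5-C2 at the boat transition state. By the same measure the two forming and breaking bonds have made 44% of their change in bond order on average. Within this structure O5-C2 is further along than C1-C4 at the boat transition state, with a synchronicity of 0.68 at the boat transition state. Along the reaction coordinate, the transition state is central in both paths.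

The chair path is favoured over the boat path, of the paths computed: the barrier in electronic energy above the reactant at its lowest located minimum at ωB97M-V/def2-TZVP//B3LYP-D3(BJ)/def2-SVP in the gas phase of the chair path lies 3.4 kcal/mol below that of the boat path. A second pair of barriers comes from the geometry optimisation itself: the barrier in electronic energy above the reactant at its lowest located minimum at B3LYP-D3(BJ)/def2-SVP in the gas phase on the chair path, 27.1 kcal/mol, is lower than that on the boat path, 29.7 kcal/mol. For the overall change, the reaction energy in electronic energy between the separate, relaxed molecules of the two sides at ωB97M-V/def2-TZVP//B3LYP-D3(BJ)/def2-SVP in the gas phase on the boat path, -18.4 kcal/mol, and that on the chair path, -18.4 kcal/mol, are about the same.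

Where do the two transition states differ? In the progress of the bonds, the mean share of their change in bond order that the two forming and breaking bonds have made at the boat transition state, 44%, and that at the chair transition state, 43%, are about the same. Turning to the balance between the two bonds, the synchronicity at the boat transition state, 0.68, is smaller than that at the chair transition state, 0.75. For the breaking bond, O5-C2 at the chair transition state, 1.92 Å, is shorter than that bond at the boat transition state, 1.98 Å. For the forming bond, C1-C4 at the chair transition state, 2.34 Å, is shorter than that bond at the boat transition state, 2.41 Å.

Does the C1-C4 distance at the transition state go along with the barrier here?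

In this pair the lower barrier in electronic energy above the reactant at its lowest located minimum at ωB97M-V/def2-TZVP//B3LYP-D3(BJ)/def2-SVP in the gas phase goes with the shorter C1-C4 distance at the transition state.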